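Student: When somebody quotes "the barrier" for this cycloaddition, which number do they mean?

Tutor: Let us look at the molecules before any number. The dipole `[CH:8]#[N+:2][CH2-:4]` has three heavy atoms in a row: C8 carries one hydrogen, N2 carries the formal positive charge, and C4 is a methylene end with the formal negative charge. The alkene `CO[C:6](C)=[CH2:9]` has an unsubstituted methylene end, C9, and a carbon C6 that bears both a methoxy group and a methyl group. In the product `CO[C@@:6]1(C)[CH2:4][N:2]=[CH:8][CH2:9]1` a five-membered ring has closed. The bond C8-C9 forms and the bond C4-C6 forms. C6 then has four non-hydrogen neighbours, C9-C6 drops to a single bond, and C8-N2 drops from a triple to a double bond.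

A forecaster who saw only these structures reasoned as follows. It thought that the dipole reacts through its filled orbital, concentrated on C4, though that placement is probably mistaken: in this dipole the highest filled orbital is usually held to be largest on C8. The forecaster judged the alkene to be electron-rich as well, and it thought that the methoxy group pushes density onto C9. To the forecaster the natural pairing would join C4 to C9, and the pairing asked about would be the mismatched one, but on its own premises it had this backwards, since polarity matches an electron-rich end with an electron-poor one. It also expected a penalty from making a quaternary centre at C6. Still, the forecaster reasoned that the dipole is very reactive, so it expected the penalty to stay limited. For the reaction energy it expected a strongly negative value, since it reasoned that two new sigma bonds replace two pi bonds and that the charge separation of the dipole disappears.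

Now the energies need a convention: unless something else is named, an energy here is an electronic energy at ωB97M-V/def2-TZVP on geometries from B3LYP-D3(BJ)/def2-SVP in the gas phase, and a barrier is counted from the separated molecules. For the climb to the saddle point the calculation finds a barrier in electronic energy above the separated molecules at ωB97M-V/def2-TZVP//B3LYP-D3(BJ)/def2-SVP in the gas phase that comes to 15.5 kcal/mol. The blind forecast of 11.0 kcal/mol for the barrier in electronic energy above the separated molecules at ωB97M-V/def2-TZVP//B3LYP-D3(BJ)/def2-SVP in the gas phase was 4.5 kcal/mol too low. The ring closure itself comes with a reaction energy in electronic energy between the separate, relaxed molecules of the two sides at ωB97M-V/def2-TZVP//B3LYP-D3(BJ)/def2-SVP in the gas phase that comes to -70.4 kcal/mol. On that energy, the blind forecast of -62.0 kcal/mol for the reaction energy in electronic energy between the separate, relaxed molecules of the two sides at ωB97M-V/def2-TZVP//B3LYP-D3(BJ)/def2-SVP in the gas phase was 8.4 kcal/mol too high.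

That is one answer to your question, and here is the next one. The count may start from another point. The same saddle point then has a barrier in electronic energy above the complex of the two partners at ωB97M-V/def2-TZVP//B3LYP-D3(BJ)/def2-SVP in the gas phase that comes to 19.5 kcal/mol. At the level of the geometries, counted from the complex of the two partners the barrier in electronic energy at B3LYP-D3(BJ)/def2-SVP in the gas phase is 5.5 kcal/mol higher than counted from the separated molecules. The depth of the complex is no sharp number here: in a double-zeta basis close partners borrow each other's basis functions, and that lowers both the complex and the transition state by a few kcal/mol against the separated molecules.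

Next, the level of theory can be exchanged: keeping the structures of the saddle point and of the minima on both sides as B3LYP-D3(BJ)/def2-SVP gave them, the barrier in electronic energy above the separated molecules in the gas phase is 12.3 kcal/mol at B3LYP-D3(BJ)/def2-SVP, 15.5 kcal/mol at M06-2X/def2-TZVP, 12.8 kcal/mol at PBE0-D3(BJ)/def2-TZVP, 14.9 kcal/mol at ωB97X-D/def2-SVP and 15.5 kcal/mol at ωB97M-V/def2-TZVP. Stated as a shift, set against B3LYP-D3(BJ)/def2-SVP, M06-2X/def2-TZVP//B3LYP-D3(BJ)/def2-SVP raises the barrier, counted from the separated molecules, by 3.2 kcal/mol, both in electronic energy in the gas phase. For the second functional, set against B3LYP-D3(BJ)/def2-SVP, PBE0-D3(BJ)/def2-TZVP//B3LYP-D3(BJ)/def2-SVP moves the barrier, counted from the separated molecules, by 0.5 kcal/mol, which counts as about the same, both in electronic energy in the gas phase. And for the third, set against B3LYP-D3(BJ)/def2-SVP, ωB97X-D/def2-SVP//B3LYP-D3(BJ)/def2-SVP raises the barrier, counted from the separated molecules, by 2.7 kcal/mol, both in electronic energy in the gas phase.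

What remains is the medium. For acetonitrile, going from the gas phase to the SMD (solvation model based on density) continuum model of acetonitrile at B3LYP-D3(BJ)/def2-SVP, in electronic energy, raises the barrier, counted from the separated molecules, by 2.1 kcal/mol. For toluene, going from the gas phase to the SMD (solvation model based on density) continuum model of toluene at B3LYP-D3(BJ)/def2-SVP, in electronic energy, moves the barrier, counted from the separated molecules, by 1.0 kcal/mol, which counts as about the same.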